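In `C[C:9]#[N+:4][O-:7].CC[C:6]#[C:8]C>>CC[c:6]1[c:9](C)[n:4][o:7][c:8]1C`, a methyl group sits on C9 of the first molecule on the left, while the second has an ethyl group on C6 and a methyl group on C8. As drawn, from left to right, this step is a 1,3-dipolar cycloaddition of a nitrile oxide to an alkyne. Acetonitrile oxide, `C[C:9]#[N+:4][O-:7]`, is drawn with a triple bond between C9 and N4, a formal positive charge on N4 and a formal negative charge on O7. The alkyne `C[C:8]#[C:6]CC` has its triple bond between C6 and C8, and its two ends carry different groups. The right side holds a single molecule, the isoxazole `CC[c:6]1[c:9](C)[n:4][o:7][c:8]1C`, drawn with neither formal charge; its ring of five atoms runs O7, N4, C9, C6, C8. Two bonds form: C9-C6 joins the nitrile oxide carbon to the ethyl-bearing alkyne carbon, and O7-C8 joins the oxygen to the methyl-bearing alkyne carbon. The drawn triple bonds C9-N4 and C6-C8 are absent from the right side, where each of these atom pairs is a ring bond. Both reaction energies are taken between the separate, relaxed molecules of the two sides, the reactant side's energy being taken off the product side's; everything here is at B3LYP-D3(BJ)/def2-SVP in the gas phase, the geometries and harmonic frequencies too; in this class two molecules become one; each species counts as an ideal gas at 1 atm, 298.15 K. This step's reaction energy is -79.3 kcal/mol in electronic energy and -61.3 kcal/mol in free energy: a correction of +18.0 kcal/mol. Two molecules end as one, so free motion has turned into vibration: the entropy term alone comes to +15.0 kcal/mol; beside the entropy term stands +3.0 kcal/mol of zero-point energy and thermal enthalpy. Across all classes, over 22,021 computed steps in which two molecules become one (none larger than 28 non-hydrogen atoms), the median of the corrections is +18.1 kcal/mol and four in five fall between +16.1 kcal/mol and +19.7 kcal/mol; without a class to go by, the estimate is the electronic reaction energy plus 18.1 kcal/mol, give or take 2.0 kcal/mol. That count is mostly of cycloadditions, though, and a whole class of any kind can lie outside its margin, often at about 15 kcal/mol. For the 231 steps counted in this class alone the correction has a median of +18.6 kcal/mol and spans +17.1 kcal/mol to +20.4 kcal/mol in four cases of five; the step told here stands inside that range. For a further step of the class: add 18.6 kcal/mol to its electronic reaction energy to obtain the one in free energy; margin 1.8 kcal/mol, as far as that range reaches from the median; both margins are on the correction between the two kinds of energy, neither on the level's own error. On this step the coarser rule gives -61.2 kcal/mol against -61.3 kcal/mol computed: 0.1 kcal/mol apart, inside the coarser rule's margin of 2.0 kcal/mol. With the class known, -79.3 kcal/mol plus 18.6 kcal/mol comes to -60.7 kcal/mol, which leaves 0.6 kcal/mol to the computed -61.3 kcal/mol, inside the class's margin of 1.8 kcal/mol; on this step the rule by the count of molecules is the closer of the two.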